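`COc1ccc([C@:5]2(C)[CH:7]=[CH:3][O:4]2)cc1`

Look at four bonds, O4-C5, O4-C3, C7-C5 and C3-C7: which of them have to be made and which have to be broken in `COc1ccc([C@:5]2(C)[CH:7]=[CH:3][O:4]2)cc1>>COc1ccc(/[C:5](C)=[CH:7]/[CH:3]=[O:4])cc1`? As drawn, from left to right, this step is a four-electron ring opening of a 2H-oxete.

What do you have on the left? A four-membered ring that holds one oxygen atom and one carbon-carbon double bond. And on the right? An open-chain unsaturated aldehyde, with the four-membered ring gone. Now take the bonds one at a time. O4-C5 breaks, and it is the one bond in the drawing that is lost outright. Does a bond appear between two atoms that were apart on the left? No: each of the other changes sits on a pair of atoms that are already joined. O4-C3 rises to a double bond, and C3 becomes the aldehyde carbon with O4 as its carbonyl oxygen. C7-C5 rises to a double bond as well. C3-C7, the double bond of the ring, drops to a single bond. What sits at the reacting atoms? C5 carries a methyl group and a para-methoxyphenyl ring, and on the left it is a stereocentre, drawn as one enantiomer. On the right C5 is a doubly bonded carbon and the stereocentre is gone. The new alkene is drawn with the para-methoxyphenyl ring trans to C3 across C7-C5.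

A reaction energy here is the product side's energy less the reactant side's, taken between the reactant and the product, each at its lowest located minimum; the class is one in which one molecule becomes another; geometries, harmonic frequencies and energies are all computed at B3LYP-D3(BJ)/def2-SVP in the gas phase; free energies are for ideal gases at 298.15 K, each species at 1 atm. For this step the calculation gives a reaction energy of -30.7 kcal/mol in electronic energy and of -31.3 kcal/mol in free energy: its correction is -0.6 kcal/mol. The number of molecules stays the same, so translation and nearly all rotation carry over: the entropy term alone comes to -1.0 kcal/mol; the rest of the correction, +0.4 kcal/mol, is zero-point energy and thermal enthalpy. Whatever the class, over 14,077 computed steps in which one molecule becomes another, the largest with 26 non-hydrogen atoms, 0.0 kcal/mol is the median correction, and from -1.7 kcal/mol to +2.8 kcal/mol lie four in five; a step of an unknown class can go by its electronic reaction energy alone, give or take 2.8 kcal/mol. Narrowed to this class (319 counted steps) the median correction is -1.3 kcal/mol and four in five fall between -2.0 kcal/mol and -0.7 kcal/mol; the step told here stands over that range. On a further step of the class the estimate of the reaction energy in free energy is its electronic reaction energy less 1.3 kcal/mol, give or take 0.7 kcal/mol (how far that range reaches from its median); what the margin covers is the correction's spread, not the error of a reaction energy. On this step the coarser rule adds nothing: -30.7 kcal/mol against -31.3 kcal/mol computed, 0.6 kcal/mol apart, inside the coarser rule's margin of 2.8 kcal/mol. The class's rule yields -30.7 kcal/mol less 1.3 kcal/mol, that is -32.0 kcal/mol, and leaves 0.7 kcal/mol to the computed -31.3 kcal/mol: inside the class's margin of 0.7 kcal/mol; here the coarser rule comes nearer; since the class's margin is the longer side of the class's range, a step beyond the end nearer the median can still lie inside that margin.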